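Let us read the groups off the drawing: `C[C:6]([CH:9]=[CH2:3])=[CH2:7].C[C:8](c1ccccc1)=[S:2]>>C[C:6]1=[CH:9][CH2:3][S:2][C@@:8](C)(c2ccccc2)[CH2:7]1`. On the left, C6 carries a methyl group and stands between the methylene end C7 and C9, which carries one hydrogen and is joined to the methylene end C3. In the second reactant, C8 carries a methyl group and a phenyl ring and is double-bonded to S2.

As drawn, from left to right, this step is a hetero-Diels-Alder reaction of a diene with a thiocarbonyl compound. In our names, partner A is `[CH2:3]=[CH:9][C:6](=[CH2:7])C`, which bears C3, C6, C7 and C9, and partner B is `C[C:8](=[S:2])c1ccccc1`, which bears S2 and C8.

Two bonds have to form, C7-C8 and C3-S2, and a six-membered ring closes in the product `C[C:6]1=[CH:9][CH2:3][S:2][C@@:8](C)(c2ccccc2)[CH2:7]1`. In that ring C6-C9 rises to a double bond, while C7-C6, C9-C3 and C8-S2 each drop to a single bond. So what do we ask of the saddle point? How long are the new contacts, how far has each come, and do they move as a pair? Then, which partner gives electrons, and what does each partner pay to bend?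

The transition state here is exo, with phenyl as the reference group. The optimised structure shows 2.29 Å for C7-C8 and 2.43 Å for C3-S2 at the transition state. For tracking the bonds we take this yardstick: by bond order is meant the Wiberg bond order in the IAO basis, by charge the IAO charge, at B3LYP-D3(BJ)/def2-SVP. On the new bonds we read a C7-C8 bond order of 0.34 at the transition state and a C3-S2 bond order of 0.39. Put as progress, C7-C8 has made 35% of its change in bond order, and C3-S2 has made 40% of its change in bond order. Along the path C3-S2 and C7-C8 change together. Where between reactant and product does this point lie? The saddle point is early, and the path has a single stage.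

Now for energies, one convention: unless something else is named, barriers are counted from the separated molecules and given in electronic energy, in the gas phase, at ωB97M-V/def2-TZVP//B3LYP-D3(BJ)/def2-SVP. Which way do the electrons go? On the orbitals, the gap from the HOMO of partner A to the LUMO of partner B at B3LYP-D3(BJ)/def2-SVP, 3.9 eV, is smaller than the gap from the HOMO of partner B to the LUMO of partner A at B3LYP-D3(BJ)/def2-SVP, 5.1 eV. In the computed charges, partner A has given up 0.15 e of charge at the transition state, and partner B has taken up 0.15 e of charge at the transition state.

What does it cost to bend each partner into shape? The electronic distortion energy of partner A at B3LYP-D3(BJ)/def2-SVP in the gas phase, 17.0 kcal/mol, is larger than that of partner B, 7.9 kcal/mol. Against that cost stands an electronic interaction energy of -17.4 kcal/mol between the two distorted partners at the transition state at B3LYP-D3(BJ)/def2-SVP in the gas phase.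

How high is the climb, then? The step has a barrier of 13.7 kcal/mol in electronic energy above the separated molecules at ωB97M-V/def2-TZVP//B3LYP-D3(BJ)/def2-SVP in the gas phase. And where does it end? The calculation closes the step with a reaction energy of -39.1 kcal/mol in electronic energy between the separate, relaxed molecules of the two sides at ωB97M-V/def2-TZVP//B3LYP-D3(BJ)/def2-SVP in the gas phase.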